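`CO[C@H:5]([CH:2]=[CH2:1])[CH2:8][C:7](Cl)=[CH2:3]`

We begin with the ring in which the bonds change: at the saddle point the reacting atoms C1, C2, C5, C8, C7 and C3 form a ring of six atoms, and we write the step beside it on the board: `CO[C@H:5]([CH:2]=[CH2:1])[CH2:8][C:7](Cl)=[CH2:3]>>CO/[CH:5]=[CH:2]/[CH2:1][CH2:3][C:7](Cl)=[CH2:8]`.

Let us read the chain of the reactant. C1 and C2 share a double bond, C5 carries the methoxy group, and C7 carries the chlorine atom and a double bond to C3. Going from left to right, C5-C8 breaks and the new bond C1-C3 forms. C2-C5 rises to a double bond and C1-C2 drops to a single bond. C8-C7 rises to a double bond and C7-C3 drops to a single bond. The step drawn here, read from left to right, is a Cope rearrangement. In the calculation, the six atoms at the saddle point lie roughly as in the chair form of cyclohexane.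

We take the saddle point and the minima on both sides as optimised at B3LYP-D3(BJ)/def2-SVP, and every other level on our board is a single point on those geometries. What do we want to know? How high is the barrier at each level, where does the product stand against the reactant, and how far does each single point lie from the geometry's own level?

Before any energy goes on the board, we fix our terms: what follows is electronic energy at B3LYP-D3(BJ)/def2-SVP in the gas phase, with each barrier counted from the reactant at its lowest located minimum, wherever nothing else is named. Our starting figure is a barrier of 30.4 kcal/mol at B3LYP-D3(BJ)/def2-SVP in the gas phase, in electronic energy, above the reactant at its lowest located minimum. Three single points come next. The first gives a barrier of 30.9 kcal/mol at B3LYP-D3(BJ)/def2-TZVP//B3LYP-D3(BJ)/def2-SVP in the gas phase, in electronic energy, above the reactant at its lowest located minimum. The second gives a barrier of 34.3 kcal/mol at M06-2X/6-311+G(d,p)//B3LYP-D3(BJ)/def2-SVP in the gas phase, in electronic energy, above the reactant at its lowest located minimum. The third gives a barrier of 34.4 kcal/mol at M06-2X/def2-TZVP//B3LYP-D3(BJ)/def2-SVP in the gas phase, in electronic energy, above the reactant at its lowest located minimum.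

Now the product, with the levels in the same order. We start from a -5.0 kcal/mol reaction energy at B3LYP-D3(BJ)/def2-SVP in the gas phase, in electronic energy, between the reactant and the product, each at its lowest located minimum. Next comes a -4.3 kcal/mol reaction energy at B3LYP-D3(BJ)/def2-TZVP//B3LYP-D3(BJ)/def2-SVP in the gas phase, in electronic energy, between the reactant and the product, each at its lowest located minimum. The third entry on the board is a -3.6 kcal/mol reaction energy at M06-2X/6-311+G(d,p)//B3LYP-D3(BJ)/def2-SVP in the gas phase, in electronic energy, between the reactant and the product, each at its lowest located minimum. The last is a -4.2 kcal/mol reaction energy at M06-2X/def2-TZVP//B3LYP-D3(BJ)/def2-SVP in the gas phase, in electronic energy, between the reactant and the product, each at its lowest located minimum.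

Back to the barriers, then, and to the distance of each single point from our starting figure. Taking the first single point, in electronic energy in the gas phase, the change from B3LYP-D3(BJ)/def2-SVP to B3LYP-D3(BJ)/def2-TZVP//B3LYP-D3(BJ)/def2-SVP moves the barrier, counted from the reactant at its lowest located minimum, by 0.5 kcal/mol: the two values count as about the same. For the second, in electronic energy in the gas phase, the change from B3LYP-D3(BJ)/def2-SVP to M06-2X/6-311+G(d,p)//B3LYP-D3(BJ)/def2-SVP raises the barrier, counted from the reactant at its lowest located minimum, by 3.9 kcal/mol. And for the third, in electronic energy in the gas phase, the change from B3LYP-D3(BJ)/def2-SVP to M06-2X/def2-TZVP//B3LYP-D3(BJ)/def2-SVP raises the barrier, counted from the reactant at its lowest located minimum, by 4.0 kcal/mol.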